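What could the forecaster see? It could see the structures and the bonds marked for change. It could see no number from the calculation. I begin with the same drawing: `C1(=O)c2c(cccc2)C(=O)C(=C1[C@H]([N:6](Cc1ncccc1)CCC[CH2:4][Br:8])c1ccccn1)O>>c1cccnc1C[N+:6]1(CCC[CH2:4]1)[C@@H](C1C(c2c(C(=O)C=1O)cccc2)=O)c1ncccc1.[Br-:8]`.

As drawn, the step is a displacement of bromide by an amine of the same chain, which closes a ring.

I read the structures. N6 is a neutral nitrogen in the reactant. It bears a pyridylmethyl arm, a branched carbon and a chain of four carbons. That chain ends in C4, which carries Br8. N6-C4 forms and C4-Br8 breaks. The drawn product holds a new five-membered ring. Its nitrogen carries a positive charge, and bromide is the anion.

Now the forecaster's reasoning, kept apart from mine. The forecaster reasoned that separating a cation from an anion would make the step costly. It judged that the five-membered closure would help. It expected the groups around the nitrogen to raise the barrier as that atom became four-coordinate. It thought the nearby ring system and the hydroxyl group would make the lone pair less available. It argued that the hydroxyl group and the large framework could ease the departing bromide. It guessed a free energy barrier from this balance.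

The forecaster turned to the two lengths. It reasoned that substantial ionization would stretch C4-Br8 well beyond its normal length. It expected N6-C4 to be largely but not completely formed. It reasoned that the ring constraint would hold the nitrogen back a little.

Now I turn to the calculation.

The neural network potential OrbMol v2 gave the structures and energies. The zero is the starting minimum, in gas-phase free energy (Grimme's treatment of low modes, at 298 K and 1 atm), if nothing else is said.

I commit to the height of the step. The calculation arrives at a barrier that comes to 27.9 kcal/mol. The blind guess of 25.0 kcal/mol for the barrier proved 2.9 kcal/mol too low. The balance of the step is next, and here I find a reaction energy that comes to 7.3 kcal/mol from start to end of the path, the products lying together as an ion pair. The path started from one initial conformer.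

Now the geometry. Wiberg bond orders were taken from GFN2-xTB.

I take the departing bromide. The reactant has a C4-Br8 separation of 1.96 Å at the reactant end of the path. At the transition state I find a bond order of 0.39 for C4-Br8 in the transition structure. Beside it stands C4-Br8 measuring 2.58 Å at the saddle. The forecast of 2.55 Å for C4-Br8 lay 0.03 Å too short.

The new bond is my last question. The product has an N6-C4 distance of 1.55 Å at the end of the path. The optimised saddle point has a bond order of 0.44 for N6-C4 in the transition structure, with an N6-C4 distance of 2.00 Å at the saddle point. The guess of 2.05 Å for N6-C4 lay 0.05 Å too long. The potential was trained to match ωB97M-V/def2-TZVPD. The uphill reaction energy belongs to the gas phase. A polar solvent stabilises the ammonium and bromide ions, and there such a ring closure runs downhill.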